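In `FC(F)(F)[C:6]#[N+:1][O-:5]` the carbon C6 carries a trifluoromethyl group and is triply bonded to N1, which bears a formal positive charge and holds O5, the atom with the formal negative charge. In `C/[CH:3]=[N:2]/c1ccc(Cl)cc1` the carbon C3 carries a methyl group and a hydrogen and is doubly bonded to N2, and N2 carries a para-chlorophenyl group. The reaction as drawn is `FC(F)(F)[C:6]#[N+:1][O-:5].C/[CH:3]=[N:2]/c1ccc(Cl)cc1>>C[C@@H:3]1[O:5][N:1]=[C:6](C(F)(F)F)[N:2]1c1ccc(Cl)cc1`. The step drawn here, read from left to right, is a 1,3-dipolar cycloaddition of a nitrile oxide to an imine. Two bonds form, C6-N2 and O5-C3, while C6-N1 drops to a double bond and N2-C3 drops to a single bond. The product holds a five-membered ring of C3, O5, N1, C6 and N2, with the trifluoromethyl group on C6, the methyl group on C3 and the para-chlorophenyl group on N2.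

The saddle point, where the reacting atoms form a ring of five atoms, and the minima on both sides were optimised at B3LYP-D3(BJ)/def2-SVP in the gas phase. Every other level here is a single point on those structures. How high is the saddle point above the separated molecules at the level of the optimisation, and what do the other levels give for it? How far does each of them stand from that value?

Unless something else is named, an energy here is an electronic energy at B3LYP-D3(BJ)/def2-SVP in the gas phase, and a barrier is counted from the separated molecules. For this saddle point the calculation has a 2.4 kcal/mol barrier in electronic energy above the separated molecules at B3LYP-D3(BJ)/def2-SVP in the gas phase. The next level exchanges the basis set alone and yields a 1.7 kcal/mol barrier in electronic energy above the separated molecules at B3LYP-D3(BJ)/6-31G(d)//B3LYP-D3(BJ)/def2-SVP in the gas phase. The same saddle point also carries a 10.7 kcal/mol barrier in electronic energy above the complex of the two partners at B3LYP-D3(BJ)/6-31G(d)//B3LYP-D3(BJ)/def2-SVP in the gas phase. The depth of the complex is no sharp number here: in a double-zeta basis close partners borrow each other's basis functions, and that lowers both the complex and the transition state by a few kcal/mol against the separated molecules. What do the remaining levels give for the step? A single point with a different functional brings a 5.1 kcal/mol barrier in electronic energy above the separated molecules at M06-2X/6-31G(d)//B3LYP-D3(BJ)/def2-SVP in the gas phase. The remaining single point, with a different basis set as well, brings a 7.1 kcal/mol barrier in electronic energy above the separated molecules at PBE0-D3(BJ)/def2-TZVP//B3LYP-D3(BJ)/def2-SVP in the gas phase.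

Now the reaction energies, taken between the two sides of the step. The level of the optimisation gives a -42.7 kcal/mol reaction energy in electronic energy between the separate, relaxed molecules of the two sides at B3LYP-D3(BJ)/def2-SVP in the gas phase. Next in the same sequence comes a -44.5 kcal/mol reaction energy in electronic energy between the separate, relaxed molecules of the two sides at B3LYP-D3(BJ)/6-31G(d)//B3LYP-D3(BJ)/def2-SVP in the gas phase. The third level gives a -51.3 kcal/mol reaction energy in electronic energy between the separate, relaxed molecules of the two sides at M06-2X/6-31G(d)//B3LYP-D3(BJ)/def2-SVP in the gas phase. The fourth gives a -43.7 kcal/mol reaction energy in electronic energy between the separate, relaxed molecules of the two sides at PBE0-D3(BJ)/def2-TZVP//B3LYP-D3(BJ)/def2-SVP in the gas phase.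

What separates each barrier from the one at the level of the optimisation? In the same sequence of levels, set against B3LYP-D3(BJ)/def2-SVP, B3LYP-D3(BJ)/6-31G(d)//B3LYP-D3(BJ)/def2-SVP moves the barrier, counted from the separated molecules, by 0.7 kcal/mol, which counts as about the same, both in electronic energy in the gas phase. For the third level, set against B3LYP-D3(BJ)/def2-SVP, M06-2X/6-31G(d)//B3LYP-D3(BJ)/def2-SVP raises the barrier, counted from the separated molecules, by 2.7 kcal/mol, both in electronic energy in the gas phase. For the fourth, set against B3LYP-D3(BJ)/def2-SVP, PBE0-D3(BJ)/def2-TZVP//B3LYP-D3(BJ)/def2-SVP raises the barrier, counted from the separated molecules, by 4.7 kcal/mol, both in electronic energy in the gas phase.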